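Bonds to make and break in `FC(F)[C:7]#[N+:6][S-:9].C[C:1](C)=[CH:8]CC#N>>C[C:1]1(C)[C:7](C(F)F)=[N:6][S:9][C@H:8]1CC#N`: C7-C1 and S9-C8 form, and no bond breaks outright. The step drawn here, read from left to right, is a 1,3-dipolar cycloaddition of a nitrile sulfide to an alkene. On the left, the nitrile sulfide is a chain of three reacting atoms. C7 is triple-bonded to N6, N6 carries the formal plus charge, and N6 is singly bonded to S9, which carries the formal minus charge. C7 also bears a difluoromethyl group. The other molecule on the left has its double bond between C1 and C8. C1 bears two methyl groups. C8 bears one hydrogen and a cyanomethyl group, a methylene carrying the cyano group. On the right stands one neutral molecule, a five-membered ring of C1, C7, N6, S9 and C8. The new bond C7-C1 joins the carbon end of the nitrile sulfide to the alkene carbon with the two methyl groups. The new bond S9-C8 joins the sulfur end to the other alkene carbon. C1-C8 drops to a single bond. C7-N6, triple on the left, is drawn as a double bond in the ring. Neither formal charge remains on the right. C8 is a stereocentre as drawn, holding hydrogen, the cyanomethyl group, S9 and C1. Electronic energies in the gas phase are used throughout; by reaction energy is meant the difference between the separate, relaxed molecules of the two sides; one set of geometries, optimised at B3LYP-D3(BJ)/def2-SVP, serves both levels. This step's reaction energy reads -51.7 kcal/mol at B3LYP-D3(BJ)/def2-SVP and -46.4 kcal/mol at B3LYP-D3(BJ)/def2-TZVP, a shift of +5.3 kcal/mol. Over 792 counted steps of this class, the same change of level shifts the reaction energy by +3.6 kcal/mol in the median, by +2.7 kcal/mol to +4.7 kcal/mol in eight of ten; this step is among those counted and lies over that span. On a further step of the class, its reaction energy at B3LYP-D3(BJ)/def2-SVP plus 3.6 kcal/mol stands for the one at B3LYP-D3(BJ)/def2-TZVP, usually to within 1.1 kcal/mol, that span's farthest reach from its median; the margin tells how well the one level can stand in for the other in this class, not how accurate either is. This step by the rule: -51.7 kcal/mol plus 3.6 kcal/mol comes to -48.1 kcal/mol, against -46.4 kcal/mol at B3LYP-D3(BJ)/def2-TZVP, 1.7 kcal/mol away, outside the margin.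

How often such an estimate holds was counted on some computed cases of the class; for further cases it may hold less often.

With the geometries unchanged, a better level, ωB97M-V/def2-TZVP, gives this step a reaction energy of -59.6 kcal/mol.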